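The exam question: for the reaction `COC(=O)C[N:4]=[N+:9]=[N-:2].O=C[CH:8]=[CH2:7]>>COC(=O)C[N:4]1[N:9]=[N:2][C@@H:8](C=O)[CH2:7]1`, follow the path from the reactant end to the product end, and state where the transition state lies and how high the barrier is.

The ring of atoms in which the bonds change has five members: N4, N9 and N2 from the azide, C8 and C7 from the alkene. In the azide `COC(=O)C[N:4]=[N+:9]=[N-:2]`, N4 carries the methylene carbon of the ester side chain, N9 carries a positive formal charge and N2 a negative one. In the alkene `[CH2:7]=[CH:8]C=O`, C8 carries the aldehyde group and C7 is the terminal methylene carbon. Two bonds form, N4-C7 and N2-C8, and these two close the ring. N4-N9 drops to a single bond, and so does C7-C8. In the drawn product `COC(=O)C[N:4]1[CH2:7][C@H:8](C=O)[N:2]=[N:9]1`, the formal charges are gone, N9 is double-bonded to N2, and C8 carries a hydrogen, the aldehyde group, C7 and N2. Read from N4, the new ring runs N4, N9, N2, C8, C7 and back to N4. As drawn, the ester group and the aldehyde group take part in none of these bond changes.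

The step drawn here, read from left to right, is a 1,3-dipolar cycloaddition of an azide to an alkene. The path runs in one stage.

Two measures serve from here on. Throughout, by bond order is meant the Wiberg bond order in the IAO basis. For the energies, unless something else is named, barriers are counted from the complex of the two partners and given in electronic energy, in the gas phase, at B3LYP-D3(BJ)/def2-SVP. Three things stay open: the place of the transition state, the progress of the forming bonds there and the height of the barrier.

Where does the transition state lie? The transition state comes at 42% of the stretch of the path in which the bonds change. How far have the two forming bonds come by then, in bond order? The two forming bonds have made 35% of their change in bond order at the transition state, on average: by that measure (under 40% early, over 60% late) it is early; where it lies on the way, in per cent of the stretch, is another measure. At the saddle point the pairs to look at are N4 with C7 and N2 with C8. The calculation finds that the point at 42% of the stretch of the path in which the bonds change has an electronic energy at B3LYP-D3(BJ)/def2-SVP in the gas phase of 12.8 kcal/mol above the complex of the two partners, with 1.99 Å for N4-C7 (bond order 0.43), 2.33 Å for N2-C8 (0.27).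

How high is the barrier? The calculation assigns the step a 12.8 kcal/mol barrier at B3LYP-D3(BJ)/def2-SVP in the gas phase, in electronic energy, above the complex of the two partners. Beside it stands a 16.2 kcal/mol barrier at ωB97M-V/def2-TZVP//B3LYP-D3(BJ)/def2-SVP in the gas phase, in electronic energy, above the complex of the two partners.

The ring bonds to look at next are N4-C7 and N2-C8. Then the point at 99% of the stretch of the path in which the bonds change has an electronic energy at B3LYP-D3(BJ)/def2-SVP in the gas phase of 15.9 kcal/mol below the complex of the two partners, with 1.49 Å for N4-C7 (bond order 0.94), 1.63 Å for N2-C8 (0.88).

At 99% of that stretch the path is not yet at its end: the energy there lies 5.5 kcal/mol above the minimum at the product end of the path. The step carries a -21.4 kcal/mol reaction energy at B3LYP-D3(BJ)/def2-SVP in the gas phase, in electronic energy, between the minima at the two ends of the path.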